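Start with what sits on the reacting atoms. In the amine `C[N:2](C)Cc1ccco1`, N2 carries two methyl groups and a methylene that leads to a furan ring. In the other partner, `CO[CH2:6][Br:9]`, C6 carries Br9, two hydrogens and a methoxy oxygen. The step as drawn is `C[N:2](C)Cc1ccco1.CO[CH2:6][Br:9]>>CO[CH2:6][N+:2](C)(C)Cc1ccco1.[Br-:9]`. N2-C6 forms and C6-Br9 breaks in the same step. The nitrogen of the salt carries a formal positive charge and the bromine leaves as the anion. As drawn, from left to right, this step is a Menshutkin reaction (an amine with an alkyl halide).

The forecaster reasoned that the methoxy oxygen should feed lone-pair density into C6 as C6-Br9 stretches. It reasoned that C6 would shed bromide unusually willingly. The forecaster concluded that C6-Br9 would change before N2-C6. The furan ring should stay out of play behind its methylene, and the forecaster judged N2 a good nucleophile. The forecaster expected that a strongly activated carbon, a decent amine and a good leaving group would make this ion-forming displacement an easy climb. The forecaster pictured bromide loss advanced and amine bonding still unfinished at the saddle, so the transition state should be central. It expected a path in one stage with a single transition state.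

Now the calculation. Barriers are counted from the complex of the two partners; unless something else is named they are given in electronic energy, in a conductor-like polarizable continuum model of acetonitrile, at B3LYP-D3(BJ)/ma-def2-SVP (with p functions on hydrogen); the geometries were optimised in that medium too. Bond orders are Wiberg bond orders in the IAO basis.

Where does the transition state lie? The transition state lies at 26% of the stretch of the path in which the bonds change.

How high is the climb? The calculation gives a 5.5 kcal/mol barrier in electronic energy above the complex of the two partners at ωB97M-V/def2-TZVP//B3LYP-D3(BJ)/ma-def2-SVP (with p functions on hydrogen) in a conductor-like polarizable continuum model of acetonitrile. Beside it stands a 3.0 kcal/mol barrier in electronic energy above the complex of the two partners at B3LYP-D3(BJ)/ma-def2-SVP (with p functions on hydrogen) in a conductor-like polarizable continuum model of acetonitrile. The blind forecast of 13.0 kcal/mol for the barrier in electronic energy above the complex of the two partners at B3LYP-D3(BJ)/ma-def2-SVP (with p functions on hydrogen) in a conductor-like polarizable continuum model of acetonitrile was 10.0 kcal/mol too high. The blind forecast that the transition state would be central does not hold: the two forming and breaking bonds have made 27% of their change in bond order at the transition state, on average: by that measure (under 40% early, over 60% late) it is early; where it lies on the way, in per cent of the stretch, is another measure. On the shape of the path, the blind forecast that the path would run in one stage holds: along the path the bonds change in one stage.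

Now look at the two bonds on C6, N2-C6 and C6-Br9. 52% into the stretch of the path in which the bonds change, the electronic energy at B3LYP-D3(BJ)/ma-def2-SVP (with p functions on hydrogen) in a conductor-like polarizable continuum model of acetonitrile stands at 0.1 kcal/mol above the complex of the two partners; N2-C6 is 2.25 Å long (bond order 0.33), C6-Br9 is 2.76 Å long (0.19).

In what sequence do C6-Br9 and N2-C6 change? C6-Br9 reaches half of its change at 31% of the stretch of the path in which the bonds change, and N2-C6 reaches half of its change at 63% of that stretch. The blind forecast that C6-Br9 would change before N2-C6 along the path has the numbers leaning in its favour: they put C6-Br9 ahead, though not by enough on every measure for a firm call.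

Back to C6 and its two bonds. 98% into the stretch of the path in which the bonds change, the electronic energy at B3LYP-D3(BJ)/ma-def2-SVP (with p functions on hydrogen) in a conductor-like polarizable continuum model of acetonitrile stands at 16.5 kcal/mol below the complex of the two partners; N2-C6 is 1.65 Å long (bond order 0.79), C6-Br9 is 3.21 Å long (0.02). The point at 98% of that stretch is not the path's end: its energy stands 7.6 kcal/mol above the minimum at the product end of the path. The calculation finds a reaction energy in electronic energy between the minima at the two ends of the path at B3LYP-D3(BJ)/ma-def2-SVP (with p functions on hydrogen) in a conductor-like polarizable continuum model of acetonitrile that comes to -24.1 kcal/mol.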